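Question: how high is the barrier of this step, and on what does the number depend?

In `O=[N+]([O-])/[CH:3]=[CH:2]/[CH:1]=[CH2:7].C[C:6](C)=[CH:4]C=O>>C[C:6]1(C)[C@H:3]([N+](=O)[O-])[CH:2]=[CH:1][CH2:7][C@H:4]1C=O` the nitro group sits on C3, one end of the chain C3, C2, C1, C7, and the other end, C7, is a methylene end. In the second molecule two methyl groups sit on C6 and a formyl group sits on C4. The new bonds C7-C4 and C3-C6 form, so a ring of six atoms closes. C1-C2 rises to a double bond, while C7-C1, C2-C3 and C4-C6 each drop to a single bond.

The step drawn here, read from left to right, is a Diels-Alder reaction.

The forecaster reasoned that the nitro group would drain electron density from one partner and the aldehyde from the other. It thought that neither partner would then be a good donor, so the barrier should sit above that of an unactivated pair. The forecaster reasoned that the methyl groups on C6 and the nitro oxygens would come into close contact in the transition state, and that this would raise the energy further. For the reaction energy, one would expect the change of two pi bonds into two sigma bonds to release energy. The forecaster argued that lost conjugation and the new quaternary carbon beside C3 would take back part of that gain.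

Now the numbers. From here on, unless something else is named, an energy here is an electronic energy at ωB97M-V/def2-TZVP on geometries from B3LYP-D3(BJ)/def2-SVP in the gas phase and a barrier is counted from the separated molecules. The optimised transition state is exo, and its reacting atoms form a ring of six atoms. The calculation gives a 20.0 kcal/mol barrier at ωB97M-V/def2-TZVP//B3LYP-D3(BJ)/def2-SVP in the gas phase, in electronic energy, above the separated molecules. The blind forecast of 33.0 kcal/mol for the barrier in electronic energy above the separated molecules at ωB97M-V/def2-TZVP//B3LYP-D3(BJ)/def2-SVP in the gas phase turned out 13.0 kcal/mol too high.

A second zero is the minimum at the reactant end of the path. That start gives a 25.3 kcal/mol barrier at ωB97M-V/def2-TZVP//B3LYP-D3(BJ)/def2-SVP in the gas phase, in electronic energy, above the complex of the two partners. The gap between the two zeros can also be read at the geometry's own level. Counted from the complex of the two partners the barrier in electronic energy at B3LYP-D3(BJ)/def2-SVP in the gas phase is 8.3 kcal/mol higher than counted from the separated molecules. One caution: in a basis of this size each partner borrows the other's basis functions once the two are close, which lowers the complex and the transition state by a few kcal/mol against the separated molecules (basis-set superposition).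

The next thing to vary is the level of theory on fixed geometries. With the saddle point and the minima on both sides kept as optimised at B3LYP-D3(BJ)/def2-SVP, the barrier in electronic energy above the separated molecules in the gas phase comes to 13.1 kcal/mol at B3LYP-D3(BJ)/def2-SVP, 14.7 kcal/mol at M06-2X/6-31G(d), 18.7 kcal/mol at M06-2X/def2-TZVP, 15.4 kcal/mol at PBE0-D3(BJ)/def2-TZVP and 20.0 kcal/mol at ωB97M-V/def2-TZVP. Level by level, set against B3LYP-D3(BJ)/def2-SVP, M06-2X/6-31G(d)//B3LYP-D3(BJ)/def2-SVP raises the barrier, counted from the separated molecules, by 1.6 kcal/mol; both barriers are in electronic energy in the gas phase. Likewise, set against B3LYP-D3(BJ)/def2-SVP, M06-2X/def2-TZVP//B3LYP-D3(BJ)/def2-SVP raises the barrier, counted from the separated molecules, by 5.6 kcal/mol; both barriers are in electronic energy in the gas phase. In the same way, set against B3LYP-D3(BJ)/def2-SVP, PBE0-D3(BJ)/def2-TZVP//B3LYP-D3(BJ)/def2-SVP raises the barrier, counted from the separated molecules, by 2.3 kcal/mol; both barriers are in electronic energy in the gas phase.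

The medium comes last. Going from the gas phase to a conductor-like polarizable continuum model of acetonitrile at B3LYP-D3(BJ)/def2-SVP, in electronic energy, moves the barrier, counted from the separated molecules, by 1.0 kcal/mol: the two values count as about the same. With the second model of that solvent, going from the gas phase to the SMD (solvation model based on density) continuum model of acetonitrile at B3LYP-D3(BJ)/def2-SVP, in electronic energy, moves the barrier, counted from the separated molecules, by 0.6 kcal/mol: the two values count as about the same. For the other solvent, going from the gas phase to a conductor-like polarizable continuum model of toluene at B3LYP-D3(BJ)/def2-SVP, in electronic energy, moves the barrier, counted from the separated molecules, by 0.6 kcal/mol: the two values count as about the same. Its second model completes the series: going from the gas phase to the SMD (solvation model based on density) continuum model of toluene at B3LYP-D3(BJ)/def2-SVP, in electronic energy, raises the barrier, counted from the separated molecules, by 1.2 kcal/mol.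

What remains is where the step leads. The calculation finds a reaction energy of -36.3 kcal/mol at ωB97M-V/def2-TZVP//B3LYP-D3(BJ)/def2-SVP in the gas phase, in electronic energy, between the minima at the two ends of the path. Its counterpart is a reaction energy of -29.1 kcal/mol at B3LYP-D3(BJ)/def2-SVP in the gas phase, in electronic energy, between the minima at the two ends of the path. The step also shows a reaction energy of -43.5 kcal/mol at ωB97M-V/def2-TZVP//B3LYP-D3(BJ)/def2-SVP in the gas phase, in electronic energy, between the separate, relaxed molecules of the two sides. The blind forecast of -27.0 kcal/mol for the reaction energy in electronic energy between the separate, relaxed molecules of the two sides at ωB97M-V/def2-TZVP//B3LYP-D3(BJ)/def2-SVP in the gas phase turned out 16.5 kcal/mol too high.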